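Let us put up on the board what the forecaster could see, and what not. It had the two reactants, `C#[C:3]/[C:8](C)=[N:7]\[H]` and `O=[C:2]=[O:5]`, the two products, `C[C:8]#[N:7]` and `C#[C:3][C:2](=O)[OH:5]`, and the list of bonds that change. It had no geometry, no bond order and no energy from any calculation.

We read the drawings ourselves. In the imine, C8 carries a methyl group, the alkynyl carbon C3 and the doubly bonded N7, and N7 carries H7. In the product acid, C3 sits on C2 and the former H7 sits on O5. So C2-C3 forms and O5-H7 forms. C8-C3 breaks and N7-H7 breaks. In the nitrile, C8 and N7 are drawn with a triple bond. The reacting atoms H7, N7, C8, C3, C2 and O5 make up a ring of six atoms at the transition state.

Now the forecaster's reasoning. The forecaster reasoned that the alkynyl carbon would tolerate carbanionic character when its bond to the imine carbon loosens, and it thought that the central carbon of carbon dioxide should accept that carbon willingly. Against this, the forecaster argued that carbon dioxide would have to bend out of its linear shape and give up a strong double bond. It reasoned that a whole carbon-carbon single bond would have to be paid for as well. From that balance the forecaster expected a demanding thermal barrier. The forecaster judged the bonds made and the bonds lost to be of comparable strength, and it thought that the gain of the nitrile would offset the loss in carbon dioxide. The saddle point should therefore be central, in the forecaster's view. The forecaster expected the forming and the breaking carbon-carbon bond to be stretched to one and the same length.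

Bond orders (Wiberg, IAO basis) and IAO charges are ours, at B3LYP-D3(BJ)/def2-SVP on the geometries of the RGD1 data set. The saddle point and the energies are that set's own: electronic energies at B3LYP-D3/TZVP in the gas phase, each side as the set optimised it, each molecule on its own. The set assigned the saddle point to this reaction with a trained classifier, and it reports no path followed from it at a DFT level.

We begin with the new carbon-carbon contact in the ring. The optimised saddle point has a C2-C3 distance of 1.66 Å at the transition state. For that length, the forecast of 2.05 Å for C2-C3 was 0.39 Å too long. Across C3 lies the bond to the imine carbon, and there we find a C8-C3 distance of 1.90 Å. The forecast of 2.05 Å for C8-C3 was 0.15 Å too long, which counts as a hit.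

Next we look at the hydrogen between its two partners. The same structure shows an N7-H7 distance of 1.14 Å and an O5-H7 distance of 1.36 Å.

How much of each change is in place in this one picture? On the carbon side of the ring, C2-C3 stands at 71% of its change in bond order, and C8-C3 stands at 55% of its change in bond order. On the hydrogen side, N7-H7 stands at 35% of its change in bond order, and O5-H7 stands at 35% of its change in bond order. Comparing the two bonds at C3, C2-C3 is further along than C8-C3 at the transition state. Setting the breaking pair side by side, at the transition state, N7-H7 is less advanced than C8-C3. The two bonds that only change their order can be read as well: we get a bond order of 2.32 for C8-N7 at the transition state and a bond order of 1.42 for C2-O5. Over the whole ring, the four forming and breaking bonds have made 49% of their change in bond order on average. As to where the saddle point stands between the two sides, the blind forecast that the transition state would be central holds: the saddle point is central.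

That leaves the energies. Between the two sides the data set has a reaction energy that comes to 16.0 kcal/mol. At this level, the separate products lie further uphill than the forecaster's near balance of bonds made and bonds lost suggested. For the way back there is a reverse barrier above the separate products that comes to 40.8 kcal/mol. In the forward direction we write on the board a barrier above the separate reactants that comes to 56.8 kcal/mol. On this height, the blind forecast of 44.0 kcal/mol for the barrier was 12.8 kcal/mol too low. A second calculation, at the more reliable ωB97M-V/def2-TZVP//B3LYP-D3(BJ)/def2-SVP and with each molecule at its lowest located minimum, gives this step a forward barrier of 63.9 kcal/mol.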